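What can be known before any calculation? The forecaster had the structures, the bonds that change, the level and the medium in hand. The barrier, the distances and the shape of the saddle point lay out of sight.

The step is drawn as `COC[NH2+:3][BH3-:1].CCC[CH:2]=[O:6]>>COC[NH:3][BH2:1].CCC[CH2:2][OH:6]`. The step drawn here, read from left to right, is a transfer of two hydrogens from an amine borane to a carbonyl group. Partner A is `[BH3-:1][NH2+:3]COC`, which bears B1, N3, H1 and H3, and partner B is `CCC[CH:2]=[O:6]`, which bears C2 and O6. Reading the labels, B1 and N3 are bonded to each other in partner A. H1 is bonded to B1, H3 is bonded to N3, and N3 also carries a methoxymethyl group. In partner B, C2 carries a propyl chain and a double bond to O6. Across the arrow, H3-O6 and H1-C2 form, H3-N3 and B1-H1 break, and C2-O6 drops to a single bond.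

What might someone with only this drawing say? The forecaster reasoned that H1 would travel to C2 as a hydride while H3 would travel to O6 as a proton. It thought the propyl chain should make C2 a slightly poorer acceptor. The forecaster argued that the methoxymethyl group would ease the proton part and work against the hydride part. It concluded that these influences should roughly cancel. The forecaster pictured a small electronic barrier that the ordering of two molecules would inflate, and it derived one free-energy figure from that picture. The forecaster expected H1-C2 to be roughly midway made at the saddle point. It expected H3-N3 to be stretched only modestly. The forecaster concluded that the transition state would be central.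

Now the energies, and the ground they stand on has to be named: what follows is free energy (low modes after Grimme, 1 M) at ωB97X-D/def2-TZVP on geometries from B3LYP-D3(BJ)/def2-SVP in the gas phase, with each barrier counted from the separated molecules, wherever nothing else is named. Does a surrounding medium leave the barrier alone? For the weakly polar case, going from the gas phase to the SMD (solvation model based on density) continuum model of toluene at B3LYP-D3(BJ)/def2-SVP, in electronic energy, raises the barrier, counted from the separated molecules, by 4.6 kcal/mol. For the other named solvent, going from the gas phase to the SMD (solvation model based on density) continuum model of acetonitrile at B3LYP-D3(BJ)/def2-SVP, in electronic energy, raises the barrier, counted from the separated molecules, by 9.2 kcal/mol. How firm is the gas-phase figure across methods? On the geometries optimised at B3LYP-D3(BJ)/def2-SVP, the saddle point's and those of the minima on both sides, the barrier in free energy (low modes after Grimme, 1 M) above the separated molecules in the gas phase comes to 11.9 kcal/mol at B3LYP-D3(BJ)/def2-SVP, 11.5 kcal/mol at PBE0-D3(BJ)/def2-TZVP, 17.5 kcal/mol at ωB97M-V/def2-TZVP, 15.5 kcal/mol at ωB97X-D/6-311+G(d,p) and 16.3 kcal/mol at ωB97X-D/def2-TZVP. The blind forecast of 26.0 kcal/mol for the barrier in free energy (low modes after Grimme, 1 M) above the separated molecules at ωB97X-D/def2-TZVP//B3LYP-D3(BJ)/def2-SVP in the gas phase proved 9.7 kcal/mol too high. And what separates the two sides of the arrow? The calculation arrives at a -19.6 kcal/mol reaction energy in free energy (low modes after Grimme, 1 M) between the separate, relaxed molecules of the two sides at ωB97X-D/def2-TZVP//B3LYP-D3(BJ)/def2-SVP in the gas phase.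

Must an intermediate be looked for along the way? The path has a single stage. The saddle point carries a single imaginary frequency of 793i cm-1.

A barrier says nothing of where the atoms stand, and that has to be asked bond by bond. Take the new bond at the carbonyl carbon. The optimised structures give H1-C2 at 1.11 Å at the product end of the path and H1-C2 at 1.43 Å at the transition state. The forecast of 1.45 Å for H1-C2 proved 0.02 Å too long, which counts as a hit. Now the bond that H3 leaves. The same structures give H3-N3 at 1.04 Å at the reactant end of the path and H3-N3 at 1.16 Å at the transition state. The forecast of 1.14 Å for H3-N3 proved 0.02 Å too short, which counts as a hit. What of the remaining two bonds? At boron the computed path has B1-H1 at 1.23 Å at the reactant end of the path and B1-H1 at 1.36 Å at the transition state. At oxygen it has H3-O6 at 1.34 Å and H3-O6 at 0.97 Å at the product end of the path.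

Distances alone cannot say which atoms carry the motion across the saddle, so the imaginary mode comes next. In that mode, H1-C2 makes up 36% of the stretching of the four forming and breaking bonds in the imaginary mode, and H3-O6 makes up 28% of the stretching of the four forming and breaking bonds in the imaginary mode. For the two breaking bonds, H3-N3 makes up 20% of the stretching of the four forming and breaking bonds in the imaginary mode, and B1-H1 makes up 15% of the stretching of the four forming and breaking bonds in the imaginary mode.

Bond orders and charges are the next things to ask for, and the charges are IAO charges and the bond orders are of Wiberg's kind, in the IAO basis, at B3LYP-D3(BJ)/def2-SVP. At the saddle point, the bond order of H1-C2 at the transition state, 0.39, is larger than that of H3-O6, 0.31, and the bond order of H3-N3 at the transition state, 0.57, and that of B1-H1, 0.55, are about the same. The heavy atoms have their own bonds to report, with a bond order of 1.38 for C2-O6 at the transition state and a bond order of 0.91 for B1-N3.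

How much charge crosses between the molecules? Partner A has given up 0.22 e of charge at the transition state, and partner B has taken up 0.22 e of charge at the transition state. Where does it land? The oxygen atom offers a charge of -0.39 e on O6 at the reactant end of the path beside a charge of -0.54 e on O6 at the transition state. The carbonyl carbon offers a charge of 0.29 e on C2 at the reactant end of the path beside a charge of 0.20 e on C2 at the transition state. The atom that gives up its hydrogen to carbon has a charge of -0.36 e on B1 at the reactant end of the path beside a charge of -0.20 e on B1 at the transition state.

One question remains: how far along is the saddle point as a whole? For the hydrogen moving between the two heavy atoms on the carbon side, B1-H1 has covered 44% of the way to its product bond order, and H1-C2 has covered 42% of the way to its product bond order. On the nitrogen side, H3-N3 has covered 30% of the way to its product bond order, and H3-O6 has covered 30% of the way to its product bond order. On average the four forming and breaking bonds stand at 37% of their change in bond order. The blind forecast that the transition state would be central does not hold: this is an early transition state.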